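Which bonds have to be made and broken in `COC(=O)C1CC[C:1](=[O+:7][O-:3])[CH2:8]C1>>COC(=O)[C@H]1CC[C:1]([O:7][OH:3])=[CH:8]C1`? H8-O3 has to form and H8-C8 has to break.

As drawn, from left to right, this step is a 1,4-shift of a hydrogen from the syn alkyl group of a carbonyl oxide to its end oxygen.

What is the reactant? It is a six-membered carbocycle with two substituents on opposite ring carbons. One is a methyl ester group. The other is the carbonyl oxide: the ring atom C1 is double-bonded to O7, and O7 is singly bonded to the end oxygen O3. As drawn, O7 bears a formal positive charge and O3 a formal negative charge.

What sits at the carbon that gives up the hydrogen? C8 is a ring methylene next to C1, and it bears H8, a second hydrogen and one further ring carbon.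

What does the product look like? H8 passes from C8 to O3. C1-O7 drops to a single bond, and C8-C1 rises to a double bond. Both oxygens are neutral as drawn, C1 carries a hydroperoxy group through O7, and C8 is an alkene carbon with one hydrogen.

Every structure stays as optimised in the gas phase; a solvent model changes the energy alone; as its zero a barrier has the reactant at its lowest located minimum; barriers are told in electronic energy, at B3LYP-D3(BJ)/def2-SVP. This step has a barrier of 14.9 kcal/mol in the gas phase and one of 16.4 kcal/mol in a conductor-like polarizable continuum model of toluene; that makes a shift of +1.5 kcal/mol. Looking at all 63 counted steps of this class, eight of ten shifts lie from +0.5 kcal/mol to +1.6 kcal/mol, around a median of +1.0 kcal/mol; this step belongs to those counted and lies within that span. When a further step of the class is taken up, the estimate of the barrier in the conductor-like model of toluene is the value in the gas phase plus 1.0 kcal/mol, in most cases within 0.6 kcal/mol (so far does the span reach from its median); the margin is as wide as the shift scatters in the class and says nothing of a model's accuracy; the margin of this class is larger than half of its median shift (0.6 kcal/mol against 1.0 kcal/mol): in eight of ten counted steps the barrier shifts the same way, by +0.5 kcal/mol at one end and +1.6 kcal/mol at the other, so the class gives the direction and not the size. With this step's own numbers the rule reads 14.9 kcal/mol plus 1.0 kcal/mol, or 15.9 kcal/mol; computed in the conductor-like model of toluene, the barrier is 16.4 kcal/mol, a distance of 0.5 kcal/mol, inside the margin; with nothing added the gap would be 1.5 kcal/mol.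

How often such an estimate holds was counted on some computed cases of the class; for further cases it may hold less often.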